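The drawing to start from is `C[C@H:7]1[S:6][CH:8]=[C:9]1Oc1ccccc1>>C/[CH:7]=[C:9](\Oc1ccccc1)[CH:8]=[S:6]`. The ring has four members: S6, C7, C9 and C8. C7 carries the methyl group and one hydrogen, and it is the one stereocentre drawn. Its neighbour C9 carries the phenoxy group through oxygen. C8 carries one hydrogen and sits between S6 and C9. Sulfur carries no group of its own, so the methyl group stands on one end of the bond that has to go, and the phenoxy group stands on the ring carbon next to that end.

Reading across the arrow, S6-C7 breaks and the ring is gone. S6-C8 rises to a double bond, C9-C7 rises to a double bond, and C8-C9 drops to a single bond. What comes out is an open chain with a carbon-sulfur double bond at one end, the phenoxy group still on C9 and the methyl group still on C7. C7 has stopped being a stereocentre, and the new carbon-carbon double bond is drawn with a set geometry.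

The step drawn here, read from left to right, is a four-electron ring opening of a 2H-thiete.

That drawing leaves me with practical questions. How high is the barrier to this opening? When somebody quotes one number for it, which number is meant? If the same structures are scored by other methods, what does each method give? And where does the step land in energy?

For the figure I carry forward, unless something else is named, barriers are counted from the reactant at its lowest located minimum and given in electronic energy, in the gas phase, at ωB97M-V/def2-TZVP//B3LYP-D3(BJ)/def2-SVP. The opening of this ring needs a 27.6 kcal/mol barrier at ωB97M-V/def2-TZVP//B3LYP-D3(BJ)/def2-SVP in the gas phase, in electronic energy, above the reactant at its lowest located minimum.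

That figure is one scoring of one saddle point, and the other scorings belong beside it. For this ring, one set of structures, the saddle point and the minima on both sides as optimised at B3LYP-D3(BJ)/def2-SVP, gives a barrier in electronic energy above the reactant at its lowest located minimum in the gas phase of 21.3 kcal/mol at B3LYP-D3(BJ)/def2-SVP, 21.7 kcal/mol at B3LYP/6-31G(d), 21.4 kcal/mol at B3LYP-D3(BJ)/def2-TZVP, 27.9 kcal/mol at ωB97X-D/def2-TZVP and 27.6 kcal/mol at ωB97M-V/def2-TZVP.

Each scoring can now be held against the level that produced the structures. Taking them in turn, set against B3LYP-D3(BJ)/def2-SVP, B3LYP/6-31G(d)//B3LYP-D3(BJ)/def2-SVP moves the barrier, counted from the reactant at its lowest located minimum, by 0.4 kcal/mol: the two values count as about the same; both barriers are in electronic energy in the gas phase. Next, set against B3LYP-D3(BJ)/def2-SVP, B3LYP-D3(BJ)/def2-TZVP//B3LYP-D3(BJ)/def2-SVP moves the barrier, counted from the reactant at its lowest located minimum, by 0.1 kcal/mol: the two values count as about the same; both barriers are in electronic energy in the gas phase. In the third comparison, set against B3LYP-D3(BJ)/def2-SVP, ωB97X-D/def2-TZVP//B3LYP-D3(BJ)/def2-SVP raises the barrier, counted from the reactant at its lowest located minimum, by 6.6 kcal/mol; both barriers are in electronic energy in the gas phase.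

That leaves the open chain and the energy of the step as a whole.

The step shows a reaction energy of -9.0 kcal/mol at B3LYP-D3(BJ)/def2-SVP in the gas phase, in electronic energy, between the minima at the two ends of the path. The ring opening has a reaction energy of -2.9 kcal/mol at ωB97M-V/def2-TZVP//B3LYP-D3(BJ)/def2-SVP in the gas phase, in electronic energy, between the minima at the two ends of the path.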